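`CC[C:4](/[CH:6]=[N:1]/c1cccc(OC)c1)=[N+:7]=[N-:3]`

The bond to be made is N1-N3, and no bond has to be broken, in the step `CC[C:4](/[CH:6]=[N:1]/c1cccc(OC)c1)=[N+:7]=[N-:3]>>CC[c:4]1[cH:6][n:1](-c2cccc(OC)c2)[n:3][n:7]1`. The step drawn here, read from left to right, is a ring closure of an alpha-diazoimine to a 1,2,3-triazole. In the reactant the chain runs from N3 through N7, C4 and C6 to N1. N3 is the terminal nitrogen of the diazo unit and bears the formal negative charge; N7 stands between N3 and C4 and bears the formal positive charge. C4 carries the ethyl group and is bonded to C6, a carbon with one hydrogen. C6 is double-bonded to N1, the imine nitrogen, and N1 carries the benzene ring with the methoxy group. The two ends of the chain are N1 and N3, so N1-N3 closes a ring. The product has a five-membered ring and no formal charges. Its ring atoms are C4, C6, N1, N3 and N7; the ethyl group stays on C4, and the benzene ring stays on N1. As drawn in the product, N1-C6 and C4-N7 drop to single bonds and C6-C4 gains double-bond character. The hydrogen on C6 stays in place, and the ethyl and methoxy groups take part in no drawn bond change.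

Energies and bond orders along the path need a common footing. Unless the sentence names something else, read every energy as electronic energy at B3LYP-D3(BJ)/def2-SVP in the gas phase and every barrier as measured from the minimum at the reactant end of the path. Bond orders are Wiberg bond orders in the IAO basis. On the path, the atoms to look at are N1 and N3. The point at 25% of the stretch of the path in which the bonds change has an electronic energy at B3LYP-D3(BJ)/def2-SVP in the gas phase of 6.9 kcal/mol above the minimum at the reactant end of the path, with 2.34 Å for N1-N3 (bond order 0.27). Where does the transition state lie? The transition state comes at 29% of the stretch of the path in which the bonds change. How high is that transition state? The climb comes out as a barrier that comes to 6.9 kcal/mol in electronic energy above the minimum at the reactant end of the path at B3LYP-D3(BJ)/def2-SVP in the gas phase, beside a barrier that comes to 9.1 kcal/mol in electronic energy above the minimum at the reactant end of the path at ωB97M-V/def2-TZVP//B3LYP-D3(BJ)/def2-SVP in the gas phase. Does N1-N3 stand early or late there? Early or late is judged here by the bond order: the forming bond has come 19% of its way at the transition state (early under 40%, late over 60%), which makes it early; the place on the way, in per cent of the stretch, is a second measure. The path has a single stage. At what point of the stretch does N1-N3 reach the middle of its change? N1-N3 has made half of its change by 63% of the stretch of the path in which the bonds change. N1 and N3 remain the atoms to look at in the next point. The point at 96% of the stretch of the path in which the bonds change has an electronic energy at B3LYP-D3(BJ)/def2-SVP in the gas phase of 11.6 kcal/mol below the minimum at the reactant end of the path, with 1.46 Å for N1-N3 (bond order 1.12). At 96% of that stretch the path is not yet at its end: the energy there lies 9.5 kcal/mol above the minimum at the product end of the path. The step as a whole has a reaction energy of -21.1 kcal/mol in electronic energy between the minima at the two ends of the path at B3LYP-D3(BJ)/def2-SVP in the gas phase.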